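`Clc1ccccc1/[CH:9]=[CH:7]\[O:2][CH2:4][CH:8]=[CH2:3]`

How does this ether reach its aldehyde, through a chair or through a boat, and how far apart do the two paths stand?

Let us begin with the bonds that have to be made and broken: C9-C3 has to form and O2-C4 has to break. Around those two, the double bonds move along the chain. C7-O2 rises to a double bond and C9-C7 drops to a single bond, while C4-C8 rises to a double bond and C8-C3 drops to a single bond.

Now put the labels on the drawing. The starting structure is `Clc1ccccc1/[CH:9]=[CH:7]\[O:2][CH2:4][CH:8]=[CH2:3]`. Read along its chain: the ring bearing the chlorine stands on C9, C9 is double-bonded to C7, C7 is bonded to O2, O2 to C4 and C4 to C8, and C8 is double-bonded to C3. C9 and C3 are the two ends of that chain of six atoms, so the new bond joins its ends, and the reacting atoms form a ring of six.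

Both paths make and break exactly these bonds, from the same starting structure. What separates them is the name of that ring: a boat on one path, a chair on the other. In their products, C9 now bears four different groups. As drawn, the boat path leads to `C=CC[C@@H](C=O)c1ccccc1Cl`, and the chair path leads to `C=CC[C@H](C=O)c1ccccc1Cl`. These are mirror images, and the hand drawn is arbitrary: the ether is achiral, so each path gives both.

Three questions are open. How far have C9-C3 and O2-C4 come at each transition state? How high is each barrier? And where do the two transition states differ?

To speak of progress along a bond we need a measure: bond orders are Wiberg bond orders in the IAO basis, at B3LYP-D3(BJ)/def2-SVP.

Start with the boat path. Its saddle point shows lengths of 2.55 Å for C9-C3 and 2.09 Å for O2-C4 at the boat transition state. In the calculation, C9-C3 has made 25% of its change in bond order, and O2-C4 has made 67% of its change in bond order. Which of the two bonds has come further? O2-C4 is further along than C9-C3 at the boat transition state.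

The chair path has the same two bonds to watch. Its optimised structure has lengths of 2.47 Å for C9-C3 and 2.00 Å for O2-C4 at the chair transition state. Here C9-C3 has made 25% of its change in bond order, and O2-C4 has made 59% of its change in bond order. Which bond has come further on this path? O2-C4 is further along than C9-C3 at the chair transition state. And where does each transition state stand along its path? The transition state is central in both paths.

How high, then, are the two barriers? Barriers are counted from the reactant at its lowest located minimum; unless something else is named they are given in electronic energy, in the gas phase, at ωB97M-V/def2-TZVP//B3LYP-D3(BJ)/def2-SVP. In the calculation, from the chair path to the boat path the barrier in electronic energy above the reactant at its lowest located minimum at ωB97M-V/def2-TZVP//B3LYP-D3(BJ)/def2-SVP in the gas phase goes up by 4.3 kcal/mol, from 29.9 kcal/mol to 34.2 kcal/mol. As for the fork, the chair path is favoured over the boat path, of the paths computed. A second pair of barriers comes from the method of the geometry optimisation: the barrier in electronic energy above the reactant at its lowest located minimum at B3LYP-D3(BJ)/def2-SVP in the gas phase on the chair path, 23.8 kcal/mol, is lower than that on the boat path, 27.3 kcal/mol.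

Do the two products stand apart in energy? In the computed structures, the reaction energy in electronic energy between the separate, relaxed molecules of the two sides at ωB97M-V/def2-TZVP//B3LYP-D3(BJ)/def2-SVP in the gas phase on the chair path, -16.9 kcal/mol, and that on the boat path, -17.2 kcal/mol, are about the same. The small gap between these enantiomers can only come from the conformers computed.

That leaves the transition states themselves, one bond at a time. Take the bond that breaks. O2-C4 at the boat transition state, 2.09 Å, is longer than that bond at the chair transition state, 2.00 Å. How does its progress compare on the two paths? The share of its change in bond order that O2-C4 has made at the boat transition state, 67%, is larger than that at the chair transition state, 59%. Now the bond that forms: how far has it come on each path? The share of its change in bond order that C9-C3 has made at the chair transition state, 25%, and that at the boat transition state, 25%, are about the same. Its distance is the other thing to compare: C9-C3 at the boat transition state, 2.55 Å, is longer than that bond at the chair transition state, 2.47 Å.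

Does the C9-C3 distance at the transition state go along with the barrier here?

In this pair the lower barrier in electronic energy above the reactant at its lowest located minimum at ωB97M-V/def2-TZVP//B3LYP-D3(BJ)/def2-SVP in the gas phase goes with the shorter C9-C3 distance at the transition state.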